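`COC(=O)[CH:3]=[N+:2]=[N-:4].C[C:5](C)=[N:9]CC#N`

C3-C5 and N4-N9 are the two bonds to be made in `COC(=O)[CH:3]=[N+:2]=[N-:4].C[C:5](C)=[N:9]CC#N>>COC(=O)[C@H:3]1[N:2]=[N:4][N:9](CC#N)[C:5]1(C)C`, and no bond is broken outright. As drawn, from left to right, this step is a 1,3-dipolar cycloaddition of a diazo compound to an imine.

The molecule on the left, `COC(=O)[CH:3]=[N+:2]=[N-:4]`, is methyl diazoacetate. Its carbon C3 carries one hydrogen and the methyl ester group. From C3 a chain of three atoms runs through N2 to the end nitrogen N4, with a formal plus charge drawn on N2 and a formal minus charge drawn on N4. The molecule on the right, `C[C:5](C)=[N:9]CC#N`, is the imine of acetone and aminoacetonitrile. Its carbon C5 carries two methyl groups and is double-bonded to N9, and N9 carries a methylene group that ends in the cyano group.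

Reading across the arrow, the carbon end of the diazo unit, C3, is joined to the imine carbon C5. The other end of the diazo unit, N4, is joined to the imine nitrogen N9. C3-N2 drops to a single bond. C5-N9 drops to a single bond. N2-N4 is drawn as a double bond on both sides of the arrow. The ester group, the two methyl groups on C5 and the cyano group stay as drawn. At the saddle point the reacting atoms form a ring of five atoms, and the ester carbonyl group there is s-trans to the C3-N2 bond.

What is new in the product, `COC(=O)[C@H:3]1[N:2]=[N:4][N:9](CC#N)[C:5]1(C)C`, is a ring closed through C3, N2, N4, N9 and C5. It carries no formal charges. C3 is now a drawn stereocentre, holding its hydrogen and the ester group, and C5 is a fully substituted ring carbon. N9 holds the methylene group that ends in the cyano group.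

In this class two molecules meet at the saddle point; level, geometries and harmonic frequencies: B3LYP-D3(BJ)/def2-SVP; ideal gases, 298.15 K, 1 atm each; barriers count from the separated molecules. A Gibbs free energy of activation adds to the electronic barrier the changes in zero-point energy, thermal enthalpy and, times minus the temperature, entropy. A correction of +15.8 kcal/mol leads from 17.8 kcal/mol in electronic energy to 33.6 kcal/mol in free energy. The entropy term alone comes to +15.0 kcal/mol: at the saddle point two molecules move as one unit, and free motion has turned into vibration. 54 reactions counted for the class: a median correction of +14.7 kcal/mol, four in five between +13.8 kcal/mol and +15.8 kcal/mol; here it lies at the upper end of that range. For a further reaction of the class: its electronic barrier plus 14.7 kcal/mol, margin 1.1 kcal/mol: enough in at least four of five counted reactions. Here: 17.8 kcal/mol plus 14.7 kcal/mol makes 32.5 kcal/mol, against 33.6 kcal/mol computed: 1.1 kcal/mol apart, inside the margin.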